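On seeing `CC(N)([CH2:8][OH:6])[C:1](N)=[O:2]` beside `CC(N)([CH:8]=[O:6])[CH:1](N)[OH:2]`, the forecaster thought of an internal redox exchange. It pictured H8 leaving C8 with hydride-like character for the amide carbon C1, and it pictured the hydroxyl proton H6 crossing from O6 to O2. Both hydrogens were expected to move in one cyclic event.

How high should the barrier be? The forecaster reasoned that a hydride shift between two carbons separated only by the quaternary carbon would be geometrically awkward. It argued that the amide carbon should be a reluctant acceptor, since the nitrogen lone pair was thought to feed into it already. The forecaster judged that the substitution at the quaternary carbon would help only slightly in bringing the ends near each other. A high barrier was therefore expected.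

Where should the transition state lie? The forecaster assumed that the product would be the costlier side, because the amide would give up its special stabilisation in exchange for an aldehyde and a hemiaminal. From this it inferred that the transition state should look like the product. The bond C1-H8 was expected to be fairly well formed, and O6-H6 was expected to be substantially stretched, with the proton past the midpoint on its way to O2.

Now to the computed structure, written with labels as `CC(N)([C:1](N)=[O:2])[CH2:8][OH:6]>>CC(N)([CH:1](N)[OH:2])[CH:8]=[O:6]`. The reacting atoms form a ring of six atoms at the saddle point, and the vibrational analysis shows a single imaginary frequency of 1107i cm-1.

What is the distance between the travelling hydrogen and its new carbon? The optimised saddle point has C1-H8 measuring 1.57 Å at the transition state, beside C8-H8 measuring 1.50 Å. On this carbon-hydrogen contact, the forecast of 1.32 Å for C1-H8 is 0.25 Å shorter than the calculated value.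

How far has the proton left its oxygen? The same geometry has O6-H6 measuring 1.64 Å and O2-H6 measuring 1.02 Å. The forecast of 1.22 Å for O6-H6 is 0.42 Å shorter than the calculated value.

What do the bond orders say about progress? For these quantities, charges are IAO charges and bond orders are Wiberg bond orders in the IAO basis, at B3LYP-D3(BJ)/def2-SVP. In the proton transfer, O6-H6 has made 87% of its change in bond order at the transition state, and O2-H6 has made 85% of its change in bond order. In the hydrogen transfer between the carbons, C8-H8 has made 54% of its change in bond order, and C1-H8 has made 41% of its change in bond order. Over all four, on average the four forming and breaking bonds stand at 67% of their change in bond order. As to the place of the saddle point on the path, the blind forecast that the transition state would be late holds: this is a late transition state.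

Which motion carries the system over the top? In the calculation, of the stretching of the four forming and breaking bonds in the imaginary mode, C1-H8 makes up 50%, and of the stretching of the four forming and breaking bonds in the imaginary mode, C8-H8 makes up 44%.

What remains is the energy. The convention comes once: the level is ωB97M-V/def2-TZVP//B3LYP-D3(BJ)/def2-SVP in the gas phase and the energies are given in electronic energy, unless something else is named; a barrier is counted from the minimum at the reactant end of the path. Between the two ends the calculation finds a reaction energy of 21.1 kcal/mol in electronic energy between the minima at the two ends of the path at ωB97M-V/def2-TZVP//B3LYP-D3(BJ)/def2-SVP in the gas phase. The geometry level itself yields a barrier of 65.4 kcal/mol in electronic energy above the minimum at the reactant end of the path at B3LYP-D3(BJ)/def2-SVP in the gas phase. The climb from the reactant minimum to the saddle point comes out as a barrier of 68.2 kcal/mol in electronic energy above the minimum at the reactant end of the path at ωB97M-V/def2-TZVP//B3LYP-D3(BJ)/def2-SVP in the gas phase. For this height, the blind forecast of 52.0 kcal/mol for the barrier in electronic energy above the minimum at the reactant end of the path at ωB97M-V/def2-TZVP//B3LYP-D3(BJ)/def2-SVP in the gas phase lies 16.2 kcal/mol under the calculated value.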